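In `COC(=O)[C@@H]1C[C@@:6]2(C(=O)OC)[CH:1]=[CH:4][C@@H:7]1[O:9][C:8]2=O>>COC(=O)[C@@H]1C[C:6](C(=O)OC)=[CH:1][CH:4]=[CH:7]1.O=[C:8]=[O:9]`, the bridgehead C6 bears a methyl ester group, the lactone carbonyl carbon C8 and the alkene carbon C1, and its fourth neighbour is the ring methylene group. The other bridgehead, C7, bears one hydrogen, the lactone oxygen O9 and the alkene carbon C4, and its fourth neighbour is a ring carbon that carries one hydrogen and the second methyl ester group. As drawn, from left to right, this step is a retro-Diels-Alder loss of carbon dioxide from the bicyclic adduct of a 2-pyrone and an alkene. The reactant `COC(=O)[C@@H]1C[C@@:6]2(C(=O)OC)[CH:1]=[CH:4][C@@H:7]1[O:9][C:8]2=O` has a carbon ring of six members, spanned across its two bridgeheads by a lactone bridge of two atoms. Those atoms are C8 and O9, and C8 also carries a carbonyl oxygen. Two bonds break: C6-C8, which ties the bridge to the ester-bearing bridgehead, and C7-O9, which ties it to the bridgehead with the hydrogen. The bridge leaves as carbon dioxide, `O=[C:8]=[O:9]`. Within it, O9-C8 rises to a double bond. C1-C4, drawn as the one carbon-carbon double bond of the reactant, drops to a single bond, while C6-C1 rises to a double bond and C4-C7 rises to a double bond. The new molecule `COC(=O)[C:6]1=[CH:1][CH:4]=[CH:7][C@H](C(=O)OC)C1` is a conjugated diene within the carbon ring, in which C6 bears its ester group and C7 bears its hydrogen, each as an alkene carbon. Electronic energies in the gas phase, barriers from the reactant at its lowest located minimum; both levels on geometries from B3LYP-D3(BJ)/def2-SVP. Between B3LYP-D3(BJ)/def2-SVP and ωB97M-V/def2-TZVP this step's barrier moves by +7.3 kcal/mol: from 28.6 kcal/mol to 35.9 kcal/mol. Eight of ten of the 244 steps of its class computed alike show a move between +6.3 kcal/mol and +7.3 kcal/mol, with a median of +6.9 kcal/mol: this step lies at the upper edge of that span. An estimate for a next step of the class computed alike: its barrier at B3LYP-D3(BJ)/def2-SVP and the class's median on top, 0.6 kcal/mol either way, for the barrier at ωB97M-V/def2-TZVP; eight of ten or more of the counted steps bear that out. Taken as it is, this step's barrier at B3LYP-D3(BJ)/def2-SVP misses the one at ωB97M-V/def2-TZVP by 7.3 kcal/mol; with the median added it reads 35.5 kcal/mol and misses by 0.4 kcal/mol: within the allowance. This step is itself among the 244 steps counted.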